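The problem as set: take the step `C=[C:2]=[CH:4][C@H:5](O)[CH:8]=O>>C=[C:2]([CH:8]=O)/[CH:4]=[CH:5]\O`, in which a formyl group changes its place on a short carbon chain. How high is the barrier, and what is the reaction energy? The convention for the answer is this: unless something else is named, an energy here is an electronic energy at B3LYP-D3/TZVP in the gas phase, and a barrier is counted from the reactant as the data set optimised it on its own. The energies are the RGD1 data set's own, at B3LYP-D3/TZVP; the set assigned the saddle point to this reaction with a trained classifier and reports no path followed from it at a DFT level; bond orders and charges are ours, at B3LYP-D3(BJ)/def2-SVP on the data set's geometries. The data set lists this step in the opposite direction: the side told here as the reactant is the one that it lists as the product, and the barrier told here is counted from the data set's own energies of the saddle point and of that side.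

The solution begins with the drawn structures. The reactant `C=[C:2]=[CH:4][C@H:5](O)[CH:8]=O` has an allene whose middle carbon is C2 and whose inner terminal carbon is C4. C4 is bonded to C5, the carbon that carries the hydroxyl group, and C5 carries the formyl carbon C8. In the product `C=[C:2]([CH:8]=O)/[CH:4]=[CH:5]\O` the formyl carbon sits on C2. The hydroxyl group stays on C5 and the terminal methylene group stays on C2. Comparing the two drawings gives the list of changes. C8-C5 breaks. C2-C8 forms. C2-C4 drops to a single bond, and C5-C4 rises to a double bond. The reacting atoms C8, C5, C4 and C2 make up a ring of four atoms at the transition state, so this is a shift of the formyl carbon from one side of a three-carbon unit to the other, with the double bond changing its place to match.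

What kind of saddle point should one picture, and how costly is it? The forecaster pictured a tight transition state with C8 partly bonded to both C5 and C2 at once. It reasoned that nothing in the molecule could assist the shift, and that a flat formyl carbon should be poorly suited to bridging two carbons, so the barrier should be large. The forecaster thought that the hydroxyl group on C5 would help somewhat, and that the carbonyl group could take up electron density during the shift, so the cost should stay short of extreme. The forecaster also judged that the product would be much stabilised by its conjugated chain and by the loss of the allene. From this it inferred that the saddle point should come on the reactant side of the middle, that C8-C5 should be moderately stretched, and that C2-C8 should be the longer of the two.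

Now the geometry. Around the formyl carbon the calculation gives 1.92 Å for C8-C5 and 1.91 Å for C2-C8 at the transition state. On the breaking bond: the forecast of 2.05 Å for C8-C5 is 0.13 Å longer than the calculated value and counts as a hit. On the forming bond: the forecast of 2.25 Å for C2-C8 is 0.34 Å longer than the calculated value.

Distances say only part of how much bonding is there, and bond orders say the rest. A word on terms: by bond order is meant the Wiberg bond order in the IAO basis, by charge the IAO charge, at B3LYP-D3(BJ)/def2-SVP on the data set's geometries. The calculation gives a C8-C5 bond order of 0.51 at the transition state and a C2-C8 bond order of 0.48. On the share of change for each: C8-C5 has made 47% of its change in bond order, and C2-C8 has made 46% of its change in bond order. At the transition state, C8-C5 and C2-C8 are about equally far along, and the transition state is central. The chain between the two carbons shows a C2-C4 bond order of 1.33 at the transition state and a C5-C4 bond order of 1.16. Does the formyl carbon carry much charge while it sits between its two partners? The calculation gives 0.20 e on C8, beside -0.04 e on C2 and 0.04 e on C5.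

That leaves the energies. For the climb the calculation gives a barrier of 58.2 kcal/mol in electronic energy at B3LYP-D3/TZVP in the gas phase (above the reactant as the data set optimised it on its own). On the barrier: the blind forecast of 42.0 kcal/mol for the barrier in electronic energy at B3LYP-D3/TZVP in the gas phase (above the reactant as the data set optimised it on its own) lies 16.2 kcal/mol under the calculated value. For the balance between the two sides the calculation gives a reaction energy of -20.5 kcal/mol in electronic energy at B3LYP-D3/TZVP in the gas phase (between the molecules of the two sides, each as the data set optimised it on its own). For the way back it gives a 78.8 kcal/mol reverse barrier in electronic energy at B3LYP-D3/TZVP in the gas phase (above the product as the data set optimised it on its own).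

The answer: a barrier of 58.2 kcal/mol in electronic energy at B3LYP-D3/TZVP in the gas phase (above the reactant as the data set optimised it on its own); a reaction energy of -20.5 kcal/mol in electronic energy at B3LYP-D3/TZVP in the gas phase (between the molecules of the two sides, each as the data set optimised it on its own).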